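`[CH2:3]=[O+:7][O-:8].CC(=O)O[CH:1]=[CH2:6]`

Start with the bonds that have to change, C3-C6, O8-C1, C3-O7 and C6-C1, and read them off the drawing: `[CH2:3]=[O+:7][O-:8].CC(=O)O[CH:1]=[CH2:6]>>CC(=O)O[C@@H:1]1[O:8][O:7][CH2:3][CH2:6]1`. The step drawn here, read from left to right, is a 1,3-dipolar cycloaddition of a carbonyl oxide to an alkene. What do you have on the left? One molecule is the carbonyl oxide, a chain of three atoms. C3 is a methylene carbon double-bonded to O7, O7 carries the formal positive charge, and O8 at the end of the chain carries the formal negative charge. The other molecule is vinyl acetate. C1 and C6 are joined by a double bond, C6 is a methylene end, and C1 bears one hydrogen and the acetoxy group. What is new on the right? C3-C6 forms, and O8-C1 forms. C3-O7 and C6-C1, both double on the left, each drops to a single bond. The product is a neutral five-membered ring of three carbons and two neighbouring oxygens. In it, C1 is drawn as a stereocentre. The comparison is of electronic energies in the gas phase; the geometries come from B3LYP-D3(BJ)/def2-SVP and stay the same at both levels; reaction energies are differences between the separate, relaxed molecules of the two sides. This step's reaction energy is -72.4 kcal/mol at B3LYP-D3(BJ)/def2-SVP and -76.5 kcal/mol at ωB97M-V/def2-TZVP; the shift is -4.1 kcal/mol. Within the class, over 241 counted steps, the median shift is -4.2 kcal/mol, with eight of ten between -5.1 kcal/mol and -3.0 kcal/mol; this step, one of those counted, lies inside that span. As to a further step of the class, take 4.2 kcal/mol off the value at B3LYP-D3(BJ)/def2-SVP, and the result estimates that step's reaction energy at ωB97M-V/def2-TZVP; 1.2 kcal/mol is the margin, that span's farthest reach from its median; what the margin covers is the shift's spread among the counted steps, not the error of either level. On this step: -72.4 kcal/mol less 4.2 kcal/mol gives -76.6 kcal/mol, where ωB97M-V/def2-TZVP gives -76.5 kcal/mol; the difference, 0.1 kcal/mol, is inside the margin.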